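In the step `[H]/N=C\[NH:1][O:2][CH2:9]O>>[H]/N=C\[N@@H+:1]([O-:2])[CH2:9]O`, N1 bears one hydrogen and the carbon of an imino unit, O2 stands between N1 and C9, and C9 bears two hydrogens and a hydroxyl group. The steps of one class all share one pattern of changing bonds between the same elements; in this step a carbon-nitrogen bond forms and a carbon-oxygen bond breaks; the members are steps that start from one molecule, taken from two public data sets and computed anew. For the class it counts which bonds change and which of them share an atom, nothing else in the molecule; no member has more than 10 non-hydrogen atoms. The reactant is an unbranched, ring-free chain of six non-hydrogen atoms, with the imino unit at one end and the hydroxyl group at the other. The imino unit consists of a carbon carrying one hydrogen, double-bonded to a nitrogen that also carries one hydrogen. Every atom of the reactant is formally neutral. N1 and O2 are directly bonded, so the two reacting bonds share C9 and their other ends are neighbours. C9-O2 breaks and C9-N1 forms in the same step, which transfers the hydroxymethyl unit from O2 to N1. In the product, N1 bears four single bonds to four different groups and a formal positive charge, while O2 is terminal, bonded to N1 alone, and carries a formal negative charge. Barriers from the minimum at the reactant end of the path, in electronic energy, in the gas phase, on geometries optimised at B3LYP-D3(BJ)/def2-SVP. Between B3LYP/def2-SVP and B3LYP-D3(BJ)/def2-SVP this step's barrier moves by -1.0 kcal/mol: from 69.7 kcal/mol to 68.7 kcal/mol. In its class, 120 steps computed alike, the same change comes to -0.8 kcal/mol in the median and to between -1.8 kcal/mol and -0.2 kcal/mol in eight of ten: this step lies inside that span. The class moves by -0.8 kcal/mol in the median, by less than its allowance; on a single step the median may help or not; what carries over to a next step computed alike is the barrier at B3LYP/def2-SVP plus the class's median, with an allowance of 1.0 kcal/mol, as an estimate of the barrier at B3LYP-D3(BJ)/def2-SVP: of the steps counted, eight of ten or more bear that out. If nothing is added, this step's barrier at B3LYP/def2-SVP is 1.0 kcal/mol off the one at B3LYP-D3(BJ)/def2-SVP; adding the median gives 68.9 kcal/mol and leaves 0.2 kcal/mol: within the allowance. This step is itself among the 120 steps counted.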